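`Br[C:2]([CH:7]=[CH2:3])=[CH2:6].C[CH:4]=[O:8]`

Ring of six reacting atoms, going round: C3, C4, O8, C6, C2, C7. Every bond that changes lies on this ring, and the approach here is exo. Whole reaction as drawn: `Br[C:2]([CH:7]=[CH2:3])=[CH2:6].C[CH:4]=[O:8]>>C[C@H:4]1[CH2:3][CH:7]=[C:2](Br)[CH2:6][O:8]1`.

Four ring atoms come from `Br[C:2]([CH:7]=[CH2:3])=[CH2:6]`. That is a chain of four carbons, running C3, C7, C2, C6, with one double bond between C3 and C7 and another between C2 and C6. C3 and C6 are the two methylene ends of the chain. C7 carries one hydrogen. C2 carries the bromine, the one substituent on the chain, so the bromine sits on a reacting atom, right next to the C6 end.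

The other two ring atoms come from `C[CH:4]=[O:8]`, acetaldehyde. C4 is the carbonyl carbon, with a methyl group and a hydrogen on it, and O8 is the carbonyl oxygen. So the methyl group also sits directly on a reacting atom.

Now the bonds. C3-C4 forms, a new carbon-carbon bond between a methylene end and the carbonyl carbon. C6-O8 forms, a new carbon-oxygen bond at the other methylene end. Two bonds form and nothing breaks outright. The rest is reshuffling inside the ring: C4-O8 drops to a single bond, C3-C7 and C2-C6 each drop to a single bond, and C7-C2 rises to a double bond.

Product: `C[C@H:4]1[CH2:3][CH:7]=[C:2](Br)[CH2:6][O:8]1`, a six-membered ring with one oxygen and one carbon-carbon double bond. Walking round from the oxygen: O8, then C4 with the methyl group, now a stereocentre, then C3 as a ring methylene, C7 with its hydrogen, C2 with the bromine, and C6 as a second ring methylene, back to O8. The bromine ends up on the ring double bond, with C6 between it and the oxygen. The methyl group ends up on the ring carbon on the other side of the oxygen.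

This reaction's class has a card, which rests on 54 reactions of our own computing; each is, as drawn, a hetero-Diels-Alder reaction of a diene with a heterodienophile, and has a path that joins its two ends; all of them are computed here along the path that takes the exo approach, form pairings other than those of a cyclopentadiene, a furan, butadiene or a 1-substituted open-chain diene with an aliphatic aldehyde, and have 7 to 10 non-hydrogen atoms in all. Energies are electronic energies at ωB97M-V/def2-TZVP//B3LYP-D3(BJ)/def2-SVP in the gas phase; a barrier counts from the separated molecules. The card's median barrier is 22.3 kcal/mol, and eight of ten of its barriers lie between 19.9 kcal/mol and 29.4 kcal/mol. The card's test on itself: each member is left out in turn and given the median of the others; the mean absolute error is 2.8 kcal/mol, and 52% of the estimates lie within two kcal/mol. This reaction's own estimate, made without it, is 22.3 kcal/mol. Computed for this reaction itself, the barrier is 28.8 kcal/mol. Among the card's barriers this one lies inside the span that holds eight of ten. The estimate is 6.5 kcal/mol too low; this miss is larger than the card's mean error, 2.8 kcal/mol. At the saddle point, for C3-C4 eight of ten of the card's reactions have 1.74 Å to 2.08 Å, the card estimates 1.95 Å, and the calculation gives 2.10 Å; for C6-O8 eight of ten of the card's reactions have 2.00 Å to 2.30 Å, the card estimates 2.19 Å, and the calculation gives 1.99 Å. By how far its bonds have changed, this is a central transition state.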